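In the reaction `C[C:7]([CH3:6])=[C:1](Oc1ccccc1)[CH:5]=[O:4]>>C[C:7](=[CH2:6])/[C:1](Oc1ccccc1)=[CH:5]\[OH:4]`, C1 bears a phenoxy oxygen and the aldehyde carbon C5, and C5 carries the carbonyl oxygen O4. C7, joined to C1 by the drawn carbon-carbon double bond, bears two methyl groups; one of these is labelled C6, with H6 among its three hydrogens. As drawn, from left to right, this step is a [1,5] sigmatropic shift of hydrogen from a methyl group, cis to the carbonyl group, to the oxygen of an enone or enal, giving a dienol. The reactant is an aldehyde whose neighbouring carbon C1 belongs to a tetrasubstituted carbon-carbon double bond. The atoms C6, C7, C1, C5 and O4 make up an unbranched chain, with H6 on C6 at one end and the carbonyl oxygen at the other. The H6-C6 bond breaks and the H6-O4 bond forms. Along the chain, C6-C7 rises to a double bond, C7-C1 drops to a single bond, C1-C5 rises to a double bond and C5-O4 drops to a single bond. The product bears a new hydroxyl group on C5 and a terminal methylene group at C6. The two barriers told here count from the reactant at its lowest located minimum; in this class one molecule passes through the saddle point; all at B3LYP-D3(BJ)/def2-SVP in the gas phase, the geometries and harmonic frequencies too. No vibration is ever at rest; what all of them keep at absolute zero is the zero-point energy, and its change enters the barrier. A barrier of 26.7 kcal/mol with zero-point energy stands beside this step's electronic barrier of 29.3 kcal/mol: the correction is -2.6 kcal/mol. Four in five of 225 counted steps of the class show a correction from -2.8 kcal/mol to -2.5 kcal/mol, median -2.6 kcal/mol; this step's correction lies inside that range. The class's lesson for a further step: electronic barrier less 2.6 kcal/mol for the barrier with zero-point energy; a margin of 0.2 kcal/mol covered at least four in five counted steps. On this step the rule predicts 26.7 kcal/mol, the calculation finds 26.7 kcal/mol, 0.0 kcal/mol away, inside the margin.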